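State which bonds change in `CC(C)C[c:7]1[n:9][n:2][cH:3][n:10][n:11]1.C[C:1]#[CH:6]>>CC(C)C[C@@:7]12[N:9]=[N:2][C@@H:3]([N:10]=[N:11]1)[C:1](C)=[CH:6]2`, where the transition state lies, how high the barrier is and how the step runs.

The first partner, `CC(C)C[c:7]1[n:9][n:2][cH:3][n:10][n:11]1`, is a six-membered ring of four nitrogens and two carbons. Its isobutyl group sits on C7 and its one ring hydrogen sits on C3, across the ring, and each of these carbons has only nitrogen neighbours in the ring: N9 and N11 for C7, N2 and N10 for C3. In the second partner, `C[C:1]#[CH:6]`, C6 is the terminal carbon and bears a hydrogen, while C1 bears the methyl group. Two bonds form, C7-C6 and C3-C1. C7 and C3 are then linked by three bridges of two atoms each: N9 and N2, N11 and N10, C6 and C1. As drawn, N9-N2 and N11-N10 rise to double bonds, C1-C6 drops from a triple to a double bond, and C7-N9, C7-N11, N2-C3 and N10-C3 drop to single bonds. As drawn, from left to right, this step is a Diels-Alder reaction of an azine with an alkyne.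

From the structures one would expect the ring, with its four nitrogens, to be the electron-poor partner. The forecaster reasoned that C6 would be the more nucleophilic end of the alkyne and that partial positive charge would then rest on C1 beside the methyl group. It concluded that C7-C6 should change before C3-C1. It reasoned that the path would run in one stage with no intermediate. The forecaster expected a central transition state because ring and alkyne should both have to change considerably. The forecaster judged that this ring and propyne would be only moderately reactive partners, and it reasoned from that to a figure for the barrier.

For the numbers, unless something else is named, an energy here is an electronic energy at B3LYP-D3(BJ)/def2-SVP in the gas phase and a barrier is counted from the complex of the two partners. Throughout, by bond order is meant the Wiberg bond order in the IAO basis.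

Where does the transition state lie? The transition state lies at 43% of the stretch of the path in which the bonds change. For C7-C6 and C3-C1, the calculation finds that at 43% of the stretch of the path in which the bonds change, the electronic energy at B3LYP-D3(BJ)/def2-SVP in the gas phase is 20.7 kcal/mol above the complex of the two partners, with C7-C6 at 2.14 Å (bond order 0.34), C3-C1 at 2.21 Å (0.30). The blind forecast that the transition state would be central does not hold: early or late is judged here by the bond orders: on average the two forming bonds have come 32% of their way at the transition state (early under 40%, late over 60%), which makes it early; the place on the way, in per cent of the stretch, is a second measure.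

Do the two new bonds change together or one after the other? The blind forecast that C7-C6 would change before C3-C1 along the path does not hold: along the path C7-C6 and C3-C1 change together. At the transition state, C7-C6 and C3-C1 are about equally far along. Taken bond by bond, C7-C6 reaches half of its change at 55% of the stretch of the path in which the bonds change. Likewise, C3-C1 reaches half of its change at 58% of that stretch. The blind forecast that the path would run in one stage holds: the path has a single stage.

How high is the climb? It comes out as a barrier of 23.0 kcal/mol above the complex of the two partners, in electronic energy at ωB97M-V/def2-TZVP//B3LYP-D3(BJ)/def2-SVP in the gas phase. Next to it stands a barrier of 20.7 kcal/mol above the complex of the two partners, in electronic energy at B3LYP-D3(BJ)/def2-SVP in the gas phase. The blind forecast of 23.0 kcal/mol for the barrier in electronic energy above the complex of the two partners at B3LYP-D3(BJ)/def2-SVP in the gas phase proved 2.3 kcal/mol too high.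

A further point of the path shows C7-C6 and C3-C1 again: at 74% of the stretch of the path in which the bonds change, the electronic energy at B3LYP-D3(BJ)/def2-SVP in the gas phase is 1.7 kcal/mol above the complex of the two partners, with C7-C6 at 1.81 Å (bond order 0.77), C3-C1 at 1.85 Å (0.72). The point at 74% of that stretch is not the path's end: its energy stands 33.3 kcal/mol above the minimum at the product end of the path. For the whole step the calculation gives a reaction energy that comes to -31.6 kcal/mol between the minima at the two ends of the path, in electronic energy at B3LYP-D3(BJ)/def2-SVP in the gas phase.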